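In the step `[CH:8]#[N+:6][NH-:2].COC(=O)c1cccc([C:1](C)=[O:9])c1>>COC(=O)c1cccc([C@:1]2(C)[NH:2][N:6]=[CH:8][O:9]2)c1`, the carbonyl carbon C1 carries a methyl group and a benzene ring, and that ring bears an ester group in the meta position. The carbonyl oxygen O9 has no further substituent. In the other partner, `[CH:8]#[N+:6][NH-:2]`, the terminal carbon C8 and the terminal nitrogen N2 each carry one hydrogen. The central nitrogen N6 stands between them with a formal positive charge, and N2 has a formal negative charge. The step drawn here, read from left to right, is a 1,3-dipolar cycloaddition of a nitrile imine to a carbonyl group. Two bonds form, C8-O9 and N2-C1. O9-C1 drops to a single bond, and C8-N6, drawn triple in the reactant, is drawn double in the product. The product `COC(=O)c1cccc([C@:1]2(C)[NH:2][N:6]=[CH:8][O:9]2)c1` holds a five-membered ring of C1, N2, N6, C8 and O9.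

How high is the saddle point between these two ends of the step? From which starting point is that height counted, and what becomes of it when the energies come from other levels on the same geometries?

Unless something else is named, an energy here is an electronic energy at ωB97M-V/def2-TZVP on geometries from B3LYP-D3(BJ)/def2-SVP in the gas phase and a barrier is counted from the separated molecules. For this step the calculation gives a barrier of 8.8 kcal/mol above the separated molecules, in electronic energy at ωB97M-V/def2-TZVP//B3LYP-D3(BJ)/def2-SVP in the gas phase. The two partners also form a complex at the reactant end of the path, and this minimum is a second starting point. The same saddle point has a barrier of 14.2 kcal/mol above the complex of the two partners, in electronic energy at ωB97M-V/def2-TZVP//B3LYP-D3(BJ)/def2-SVP in the gas phase. How far apart do the two zeros lie where the geometries were optimised? Counted from the complex of the two partners the barrier in electronic energy at B3LYP-D3(BJ)/def2-SVP in the gas phase is 6.9 kcal/mol higher than counted from the separated molecules. The depth of the complex is no sharp number here: in a double-zeta basis close partners borrow each other's basis functions, and that lowers both the complex and the transition state by a few kcal/mol against the separated molecules.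

Next comes the level of theory, with the geometries held fixed and only the energy evaluation exchanged. Side by side, the barrier in electronic energy above the separated molecules in the gas phase, always with the saddle point and the minima on both sides as optimised at B3LYP-D3(BJ)/def2-SVP, comes to 6.6 kcal/mol at B3LYP-D3(BJ)/def2-SVP, 5.9 kcal/mol at B3LYP-D3(BJ)/6-31G(d), 9.9 kcal/mol at ωB97X-D/6-311+G(d,p), 9.0 kcal/mol at ωB97X-D/def2-SVP and 8.8 kcal/mol at ωB97M-V/def2-TZVP. Three comparisons with the starting values can be drawn. For the first, going from B3LYP-D3(BJ)/def2-SVP to B3LYP-D3(BJ)/6-31G(d)//B3LYP-D3(BJ)/def2-SVP, in electronic energy in the gas phase, moves the barrier, counted from the separated molecules, by 0.7 kcal/mol: the two values count as about the same. For the second, going from B3LYP-D3(BJ)/def2-SVP to ωB97X-D/def2-SVP//B3LYP-D3(BJ)/def2-SVP, in electronic energy in the gas phase, raises the barrier, counted from the separated molecules, by 2.4 kcal/mol. For the third, going from B3LYP-D3(BJ)/def2-SVP to ωB97X-D/6-311+G(d,p)//B3LYP-D3(BJ)/def2-SVP, in electronic energy in the gas phase, raises the barrier, counted from the separated molecules, by 3.3 kcal/mol.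

Where does the step lead? The ring closure comes with a reaction energy that comes to -38.0 kcal/mol between the minima at the two ends of the path, in electronic energy at B3LYP-D3(BJ)/def2-SVP in the gas phase. The calculation also assigns it a reaction energy that comes to -46.5 kcal/mol between the minima at the two ends of the path, in electronic energy at ωB97M-V/def2-TZVP//B3LYP-D3(BJ)/def2-SVP in the gas phase.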